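In `COC[CH2:7][CH2:4][Se@@:8](C)=[O:2]>>COC[CH:7]=[CH2:4].C[Se:8][OH:2]`, H7-O2 forms, H7-C7 breaks and C4-Se8 breaks. The step drawn here, read from left to right, is a selenoxide syn elimination. The left side is a single molecule, `COC[CH2:7][CH2:4][Se@@:8](C)=[O:2]`: a three-carbon chain capped at one end by a methoxy group and at the other by the selenium atom Se8. Se8 carries a methyl group and the oxygen O2, and it is drawn as a stereocentre. C4 is the methylene carbon on Se8. C7 is the methylene carbon next along the chain, and it carries H7. The right side holds two molecules. The first, `[CH2:4]=[CH:7]COC`, is allyl methyl ether, in which C7-C4 rises to a double bond. The second, `C[Se:8][OH:2]`, has a hydroxyl group on Se8, made of O2 and H7, and here Se8-O2 drops to a single bond. Se8 is drawn there with no stereocentre. At the transition state, H7, O2, Se8, C4 and C7 form a ring of five atoms. Both reaction energies are differences between the separate, relaxed molecules of the two sides, product side less reactant side; throughout this class one molecule becomes two; a single level serves throughout, B3LYP-D3(BJ)/def2-SVP in the gas phase, for geometries and harmonic frequencies too; 298.15 K, every species an ideal gas at 1 atm. This step's reaction energy: 5.2 kcal/mol in electronic energy, -10.6 kcal/mol in free energy; the correction is -15.8 kcal/mol. -13.6 kcal/mol is the entropy term by itself: splitting one molecule into two trades vibration for translation and rotation; the rest of the correction, -2.2 kcal/mol, is zero-point energy and thermal enthalpy. Across all classes, over 8,144 computed steps in which one molecule becomes two (none larger than 24 non-hydrogen atoms), the median correction is -15.1 kcal/mol, four in five from -17.1 kcal/mol to -13.3 kcal/mol; so a step of no known class is estimated by its electronic reaction energy less 15.1 kcal/mol, with 2.0 kcal/mol as the margin. The margin is too narrow for some kinds of splitting, though, which take off about 18 kcal/mol. Among 106 counted steps of this class the median correction is -15.1 kcal/mol; -16.4 kcal/mol to -14.1 kcal/mol holds four in five; this step lies inside that range. To estimate the reaction energy in free energy of a further step of this class, take 15.1 kcal/mol off its electronic reaction energy and allow 1.3 kcal/mol (how far that range reaches from its median); what the margin covers is the correction's spread, not the error of a reaction energy. On this step the coarser rule gives -9.9 kcal/mol against -10.6 kcal/mol computed: 0.7 kcal/mol apart, inside the coarser rule's margin of 2.0 kcal/mol. The class's rule yields 5.2 kcal/mol less 15.1 kcal/mol, that is -9.9 kcal/mol, and leaves 0.7 kcal/mol to the computed -10.6 kcal/mol: inside the class's margin of 1.3 kcal/mol; of the two rules neither lands nearer.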